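Bonds to make and bonds to change, by label, in `COC(=O)C[C:4]#[N+:3][S-:1].CNC(=O)[CH:8]=[CH2:2]>>CNC(=O)[C@H:8]1[C:4](CC(=O)OC)=[N:3][S:1][CH2:2]1`: C4-C8 and S1-C2 are made, while C4-N3 and C8-C2 each give up one bond order, and the atoms of both stay joined. The step drawn here, read from left to right, is a 1,3-dipolar cycloaddition of a nitrile sulfide to an alkene.

Start with the three-atom partner, `COC(=O)C[C:4]#[N+:3][S-:1]`. Its chain runs C4, N3, S1. C4 is triply bonded to N3, N3 carries the formal plus charge, and S1 at the far end carries the formal minus charge and has no other neighbour. C4 bears a methylene group, and that methylene carries a methyl ester.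

The alkene, `CNC(=O)[CH:8]=[CH2:2]`, has two different ends. C2 is a bare methylene end with its two hydrogens. C8 has one hydrogen and the amide carbonyl carbon, and the amide nitrogen bears one methyl and one hydrogen.

The pairing as drawn: the carbon end of the chain goes to the amide-bearing alkene carbon, giving C4-C8, and the sulfur end goes to the methylene end, giving S1-C2. C8-C2 drops to a single bond. C4-N3 is triple on the left and double on the right.

New in the product is a ring of five atoms, closed by the two new bonds, with both formal charges gone. C4 now bears the ester side chain as a ring imine carbon, and C8 is a stereocentre holding the amide and one hydrogen.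

Electronic energies in the gas phase, barriers from the complex of the two partners; both levels on geometries from B3LYP-D3(BJ)/def2-SVP. Counted from the separated molecules this step's barrier at M06-2X/def2-TZVP is 1.1 kcal/mol: the two first bind to a complex 11.9 kcal/mol below them, and it is from that complex that the climb to the saddle point starts; so the barriers here count from it. At M06-2X/def2-TZVP this step's barrier is 13.0 kcal/mol, at ωB97M-V/def2-TZVP 12.3 kcal/mol: a move by -0.7 kcal/mol. Among the 667 steps of its class computed alike the median move is -0.9 kcal/mol; between -1.5 kcal/mol and -0.3 kcal/mol lie eight of ten: this step lies inside that span. For a next step of this class computed alike: add the class's median to the barrier at M06-2X/def2-TZVP and allow for 0.6 kcal/mol: in eight of ten or more of these steps the sum lay that near the barrier at ωB97M-V/def2-TZVP. This step's own sum, 12.1 kcal/mol, misses its barrier at ωB97M-V/def2-TZVP by 0.2 kcal/mol: within the allowance; with nothing added the two barriers lie 0.7 kcal/mol apart; this step is one of the 667 steps counted.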